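`COC(=O)C[N+:2](=[CH2:4])[O-:1].O=C1OC[CH:3]=[CH:5]1>>COC(=O)C[N:2]1[CH2:4][C@H:5]2C(=O)OC[C@H:3]2[O:1]1`

`CC[N+:2](=[CH2:4])[O-:1].O=C1OC[CH:3]=[CH:5]1>>CC[N:2]1[CH2:4][C@@H:5]2C(=O)OC[C@@H:3]2[O:1]1`

Taken from left to right as drawn, the one reaction is a 1,3-dipolar cycloaddition of a nitrone to an alkene and so is the other.

The one change between the two reactions is the group on N2: a (methoxycarbonyl)methyl group in the (methoxycarbonyl)methyl member, an ethyl group in the ethyl member. On the left-hand side of each reaction stand two molecules. One is the nitrone, in which N2 carries a positive formal charge, a double bond to the methylene carbon C4 and a single bond to O1, which carries a negative formal charge. The other, the same in both members, is a lactone ring of five atoms with a double bond C5-C3; C5 is bonded to the carbonyl carbon, C3 to the ring methylene. On the right-hand side stands one molecule with two fused rings of five atoms, and the formal charges are gone. In both members two new bonds form, C4-C5 and O1-C3, while C4-N2 drops to a single bond and C5-C3 drops to a single bond. The new ring runs N2, C4, C5, C3, O1. The changed group sits directly on N2 on both sides, on an atom whose bonds change. In the (methoxycarbonyl)methyl member, the ester group stands on the methylene attached to N2; in the ethyl member, that methylene carries a methyl group.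

Structures are not part of the comparison: reactants and products are those optimised at B3LYP-D3(BJ)/def2-SVP for both levels; lower means more negative or less positive, and a lower member is named only where the two differ by more than 1.0 kcal/mol; gas phase and electronic energy are common to the four reaction energies; either member's reaction energy is a difference between the separate, relaxed molecules of the two sides: right-hand side less left-hand side. Taken at M06-2X/def2-TZVP, the reaction energy is -34.9 kcal/mol in the (methoxycarbonyl)methyl member's case and -32.9 kcal/mol in the ethyl member's; the difference comes to 2.0 kcal/mol, and the lower value belongs to the (methoxycarbonyl)methyl member. The (methoxycarbonyl)methyl member has a reaction energy of -36.2 kcal/mol at ωB97M-V/def2-TZVP, the ethyl member one of -34.7 kcal/mol; the difference comes to 1.5 kcal/mol, and the lower value belongs to the (methoxycarbonyl)methyl member. On paper, the ethyl member's reaction forwards and the (methoxycarbonyl)methyl member's backwards add up to an exchange, whose energy is the ethyl member's reaction energy less the (methoxycarbonyl)methyl member's. The (methoxycarbonyl)methyl member's reaction energy shifts by -1.3 kcal/mol between M06-2X/def2-TZVP and ωB97M-V/def2-TZVP; the ethyl member's shifts by -1.8 kcal/mol; the difference reads +2.0 kcal/mol at M06-2X/def2-TZVP and +1.5 kcal/mol at ωB97M-V/def2-TZVP and so changes by 0.5 kcal/mol. From 342 reactions of this class 278 pairs were formed and counted: a pair's difference changes by a median of 0.4 kcal/mol, against 1.5 kcal/mol for a reaction energy alone, both as sizes; in eight pairs out of ten the change is 0.6 kcal/mol or less; 182 pairs can be ranked at M06-2X/def2-TZVP, and at ωB97M-V/def2-TZVP the ranking is unchanged in 168, reversed in none and lost, as too close, in 14; this pair was itself counted. For one more pair from the class, no correction is applied: the difference at M06-2X/def2-TZVP is taken over at ωB97M-V/def2-TZVP, and eight times out of ten that misses by 0.6 kcal/mol or less; the ranking is kept in 168 of 182 ranked pairs; for a single reaction energy the median shift is 1.5 kcal/mol, two times the difference's 0.4 kcal/mol or more; what is measured is the change of level, not the error of either level. For this pair the rule is off by 0.5 kcal/mol, a miss within the 0.6 kcal/mol that covers eight pairs in ten; the (methoxycarbonyl)methyl member stays the lower member, at M06-2X/def2-TZVP and at ωB97M-V/def2-TZVP.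

How often such an estimate holds was counted on some computed cases of the class; for further cases it may hold less often.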